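Two bonds to make in `COC(=O)[C:4]#[N+:6][N-:9]C.C[C:3]#[CH:2]>>COC(=O)[c:4]1[n:6][n:9](C)[cH:2][c:3]1C`: C4-C3 and N9-C2. As drawn, from left to right, this step is a 1,3-dipolar cycloaddition of a nitrile imine to an alkyne.

Nothing in this step is drawn as breaking outright, so the bookkeeping comes down to reading each partner carefully. Left partner, `COC(=O)[C:4]#[N+:6][N-:9]C`: the ester group hangs on C4, and C4 is triple-bonded to N6. N6 carries the formal plus charge and a single bond to N9. N9 carries the formal minus charge and a methyl group. Note to self: C4 and N9 are the two ends of this three-atom chain, and N6 is the middle atom, bonded only to those two.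

Right partner, `C[C:3]#[CH:2]`, is propyne: C3 bears the methyl group, C2 bears the one hydrogen, and a triple bond joins them. Pairing as drawn: C4 meets C3, and N9 meets C2. That puts the ester-bearing carbon on the methyl-bearing carbon, and the methylated nitrogen on the hydrogen-bearing carbon.

C4-N6 and C3-C2 are both drawn triple on the left. Neither is triple on the right, and both remain as bonds between the same atoms. N6-N9 is there on both sides. At the saddle point the reacting atoms C4, N6, N9, C2 and C3 form a ring of five atoms.

The product, `COC(=O)[c:4]1[n:6][n:9](C)[cH:2][c:3]1C`, is neutral as drawn and has a new five-membered ring with two neighbouring nitrogens: C4 now bears the ester group, C3 its methyl group, C2 its hydrogen and N9 its methyl group, while N6 bears no substituent.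

Both barriers count from the separated molecules, at B3LYP-D3(BJ)/def2-SVP in the gas phase, with geometries and harmonic frequencies of that level; in this class two molecules meet at the saddle point. The energy that vibrations keep at absolute zero, the zero-point energy, differs between starting point and saddle point: that difference is added. 5.6 kcal/mol in electronic energy, 6.6 kcal/mol with zero-point energy: a correction of +1.0 kcal/mol. 108 reactions counted for the class: a median correction of +0.8 kcal/mol, four in five between +0.5 kcal/mol and +1.1 kcal/mol. For a further reaction of the class: its electronic barrier plus 0.8 kcal/mol, margin 0.3 kcal/mol: enough in at least four of five counted reactions. For this reaction the sum is 6.4 kcal/mol, the computed barrier 6.6 kcal/mol: a gap of 0.2 kcal/mol, inside the margin.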